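Looking at `C=[C:1]([C:3](C)=O)[NH:4]/[C:7](C)=[N:5]\[H]`, the forecaster thought at once of a cyclic fragmentation of the retro-ene kind. The drawn reaction is `C=[C:1]([C:3](C)=O)[NH:4]/[C:7](C)=[N:5]\[H]>>C[CH:3]=O.C[C:7]#[N:5].C=[C:1]=[NH:4]`. The atoms H5, N5, C7, N4, C1 and C3 can be followed round as a closed loop once H5 reaches across to C3. In that loop C3-H5 forms, while N5-H5, N4-C7 and C3-C1 break. Out come three small molecules: `C[CH:3]=O`, which carries the acetyl carbon C3 and the hydrogen H5, `C[C:7]#[N:5]`, built from C7 and N5, and `C=[C:1]=[NH:4]`, which keeps C1 and N4.

The forecaster reasoned that the acetyl carbon should take up a hydrogen readily enough. It thought that the hydrogen on the imine nitrogen should be acidic enough to move like a proton while the electrons go round the ring. Against this, the forecaster argued that several strong single bonds would have to be reorganised in one event, and that the cumulated product would be high in energy. The barrier was therefore expected to lie in the usual retro-ene range for chains with heteroatoms, pushed up somewhat by that product. The forecaster pictured the hydrogen transfer as the pivot of the ring, so that the new bond from C3 to H5 should be partly made at the top of the climb. The bond between N4 and C7 was expected to be stretched yet still intact there. With making and breaking both thought to be midway, the forecaster concluded that the transition state would be central.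

Now to the calculation, beginning with the geometry. At the saddle point the reacting atoms form a ring of six atoms. The hydrogen starts from an N5-H5 distance of 1.02 Å at the reactant end of the path, and the optimised saddle point has an N5-H5 distance of 1.33 Å at the transition state. On the carbon side of the transfer the same structure has a C3-H5 distance of 1.36 Å, on the way to a C3-H5 distance of 1.12 Å at the product end of the path. For this new bond, the blind forecast of 1.45 Å for C3-H5 at the transition state was 0.09 Å too long, which counts as a hit.

The next bond to ask about is the link between the amidine carbon and the ring nitrogen. It sets out from an N4-C7 distance of 1.40 Å at the reactant end of the path and reaches an N4-C7 distance of 2.10 Å at the transition state. The forecast of 1.95 Å for N4-C7 was 0.15 Å too short, which counts as a hit. The carbon-carbon bond to the acetyl group goes from a C3-C1 distance of 1.52 Å at the reactant end of the path to a C3-C1 distance of 2.01 Å at the transition state.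

What moves at the top of the barrier? The saddle point has a single imaginary frequency of 1333i cm-1. In that vibration N5-H5 makes up 52% of the stretching of the four forming and breaking bonds in the imaginary mode, and C3-H5 makes up 45% of the stretching of the four forming and breaking bonds in the imaginary mode.

How far have the bonds come? A word on terms: by bond order is meant the Wiberg bond order in the IAO basis, by charge the IAO charge, at B3LYP-D3(BJ)/def2-SVP. On that scale C3-H5 stands at 47% of its change in bond order at the transition state and N4-C7 stands at 71% of its change in bond order. Between these two, at the transition state, C3-H5 is less advanced than N4-C7. For the other pair, N5-H5 stands at 56% of its change in bond order at the transition state and C3-C1 stands at 62% of its change in bond order. Over the whole set, the four forming and breaking bonds have made 59% of their change in bond order on average, and the calculation assigns a synchronicity of 0.92 at the transition state. As for the course of the reaction, the path has a single stage. Regarding where the saddle point sits along that course, the blind forecast that the transition state would be central holds: the saddle point is central.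

That leaves the energies. The convention is this: the level is M06-2X/def2-TZVP//B3LYP-D3(BJ)/def2-SVP in the gas phase and the energies are given in electronic energy, unless something else is named; a barrier is counted from the minimum at the reactant end of the path. From one end of the path to the other the calculation finds a reaction energy in electronic energy between the minima at the two ends of the path at M06-2X/def2-TZVP//B3LYP-D3(BJ)/def2-SVP in the gas phase that comes to 28.2 kcal/mol. Two other functionals were tried on the same geometries. One gives a barrier of 90.3 kcal/mol in electronic energy above the minimum at the reactant end of the path at B3LYP-D3(BJ)/def2-SVP in the gas phase. Another gives a barrier of 95.0 kcal/mol in electronic energy above the minimum at the reactant end of the path at ωB97M-V/def2-TZVP//B3LYP-D3(BJ)/def2-SVP in the gas phase. The height that matters for the comparison is a barrier of 93.9 kcal/mol in electronic energy above the minimum at the reactant end of the path at M06-2X/def2-TZVP//B3LYP-D3(BJ)/def2-SVP in the gas phase. On this height, the blind forecast of 45.0 kcal/mol for the barrier in electronic energy above the minimum at the reactant end of the path at M06-2X/def2-TZVP//B3LYP-D3(BJ)/def2-SVP in the gas phase was 48.9 kcal/mol too low.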